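Let us start with what the forecaster had on the board: the two structures, the bonds that change, the level, the medium and the question. What it could not see was any energy, any length or any bond order from the calculation. We write the step out so that we all look at the same atoms: `C[N:9]=[N+:2]=[N-:8].Fc1ccccc1[C:5]#[CH:7]>>C[n:9]1[n:2][n:8][c:5](-c2ccccc2F)[cH:7]1`.

As drawn, from left to right, this step is a 1,3-dipolar cycloaddition of an azide to an alkyne.

Partner A is `C[N:9]=[N+:2]=[N-:8]`, which bears N2, N8 and N9, and partner B is `[CH:7]#[C:5]c1ccccc1F`, which bears C5 and C7.

Let us read the drawing before we say anything else. The methyl group stands on N9, and N2 is the middle atom of the chain, with N8 at its far end. The ortho-fluorophenyl group stands on C5, and C7 is the terminal carbon with its hydrogen. Two bonds form, N9-C7 and N8-C5. The ring in the product holds five atoms: N9, N2, N8, C5 and C7.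

From here the forecaster reasoned that neither partner should carry a strong electronic bias. It judged the methyl group a weak donor and the ortho-fluorophenyl group a modest acceptor. The forecaster expected the phenyl ring to narrow the frontier gap of the alkyne a little, and it expected the step to cost somewhat less than the simplest parent case. It reasoned that the azide would still have to bend and the alkyne would have to leave linearity before the orbitals could overlap well. The forecaster inferred its figure for the barrier from these considerations.

The two new bonds should differ, to the forecaster's mind. It reasoned that the unsubstituted end C7 should bond readily, since that carbon should carry more coefficient in the relevant orbital. It expected N9-C7 to be the shorter forming bond, and it expected N8-C5 beside the aryl group to be the longer one. The forecaster reasoned that closing the five-membered ring should be strongly exothermic, so it expected a transition state resembling the separated reactants, an early one.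

Now we open the calculation. The path runs in one stage. The optimised saddle point has N9-C7 measuring 2.08 Å at the transition state. Concerning that bond, the forecast of 2.15 Å for N9-C7 proved 0.07 Å too long, which counts as a hit. The other new bond comes in with N8-C5 measuring 2.31 Å. The forecast of 2.30 Å for N8-C5 proved 0.01 Å too short, which counts as a hit. For comparison we go to the closed ring, where we read N9-C7 measuring 1.36 Å at the product end of the path and N8-C5 measuring 1.37 Å.

Lengths are one way of looking at the saddle point, and the electrons are another. Bond orders are Wiberg bond orders in the IAO basis, at B3LYP-D3(BJ)/def2-SVP. The calculation shows an N9-C7 bond order of 0.33 at the transition state beside an N8-C5 bond order of 0.25. The bonds within the two partners stand at an N9-N2 bond order of 1.44, an N2-N8 bond order of 2.16 and a C7-C5 bond order of 2.49. N9-C7 has covered 25% of the way to its product bond order, and N8-C5 has covered 19% of the way to its product bond order. On average the two forming bonds stand at 22% of their change in bond order. As for the look of the saddle point, the blind forecast that the transition state would be early holds: the transition state is early.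

Now we need energies. The setting, unless another is named: electronic energy, ωB97M-V/def2-TZVP//B3LYP-D3(BJ)/def2-SVP, the gas phase, with a barrier measured from the separated molecules. We begin with the frontier orbitals of the partners. Partner A has the HOMO of partner A at -7.0 eV at B3LYP-D3(BJ)/def2-SVP and the LUMO of partner A at -0.8 eV at B3LYP-D3(BJ)/def2-SVP. Partner B has the HOMO of partner B at -6.7 eV at B3LYP-D3(BJ)/def2-SVP and the LUMO of partner B at -1.3 eV at B3LYP-D3(BJ)/def2-SVP. Pairing them across the two molecules, the gap from the HOMO of partner A to the LUMO of partner B at B3LYP-D3(BJ)/def2-SVP, 5.7 eV, and the gap from the HOMO of partner B to the LUMO of partner A at B3LYP-D3(BJ)/def2-SVP, 5.9 eV, are about the same.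

Next we pull the saddle point apart and ask what each bent partner costs. The electronic distortion energy of partner B at B3LYP-D3(BJ)/def2-SVP in the gas phase, 8.2 kcal/mol, is smaller than that of partner A, 17.5 kcal/mol. The 17.5 kcal/mol of electronic energy to distort partner A, the 8.2 kcal/mol of electronic energy to distort partner B and the electronic interaction energy of -10.8 kcal/mol between them add up to the barrier of 14.9 kcal/mol in electronic energy above the separated molecules at B3LYP-D3(BJ)/def2-SVP in the gas phase. Over the whole step, the calculation arrives at a reaction energy of -78.1 kcal/mol in electronic energy between the separate, relaxed molecules of the two sides at ωB97M-V/def2-TZVP//B3LYP-D3(BJ)/def2-SVP in the gas phase.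

That leaves the height of the saddle point, which we write up functional by functional on the board. The barrier in electronic energy above the separated molecules in the gas phase, always with the saddle point and the minima on both sides as optimised at B3LYP-D3(BJ)/def2-SVP, comes to 14.9 kcal/mol at B3LYP-D3(BJ)/def2-SVP, 14.5 kcal/mol at PBE0-D3(BJ)/def2-SVP, 18.6 kcal/mol at ωB97X-D/def2-SVP, 22.5 kcal/mol at ωB97X-D/def2-TZVP and 20.1 kcal/mol at ωB97M-V/def2-TZVP. The blind forecast of 24.5 kcal/mol for the barrier in electronic energy above the separated molecules at ωB97M-V/def2-TZVP//B3LYP-D3(BJ)/def2-SVP in the gas phase proved 4.4 kcal/mol too high.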